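The isoxazole, the amide, the cyclohexanol and the trifluoromethylphenyl group stay the same on both sides of this step. I look at the whole drawing first. `C[N:2](Cc1c(C(=O)N[C@@H]2CCC[C@H](O)C2)noc1-c1ccc(C(F)(F)F)cc1)[CH:7]1[CH2:1][CH2:4][O:3][CH2:6][CH2:5]1` No bond forms or breaks: this is a tetrahydropyran ring leaving its chair. The moving part is the ring C1-C4-O3-C6-C5-C7, closed by the C7-C1 bond. Geometries and energies stem from a neural network potential, OrbMol v2. O3 sits across the ring from C7. C7 is the one ring carbon with a substituent. That substituent is N2, which carries a methyl group and a methylene link to the isoxazole. The rest of the molecule hangs from N2.

Which way does N2 point from C7 at the start? What shape does the ring reach at the far end? How deep is the pucker at each of the three points? How much energy does the climb take?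

N2 on C7 is equatorial in the starting chair. A chair stands at the start and a twist-boat at the end. The ring's puckering amplitude is 0.58 Å in the chair, 0.60 Å at the saddle and 0.79 Å in the twist-boat. Energies are gas-phase electronic energy, counted from the first minimum. The climb from the chair takes a barrier of 10.5 kcal/mol. A single initial conformer lies behind the barrier. Counted from the start, the final form is 5.0 kcal/mol higher. The saddle point also gives a barrier of 5.5 kcal/mol for the way back. The potential stands in for ωB97M-V in def2-TZVPD. I keep the side chain on N2 out of this account and stay with the ring. This is the first leg of a ring inversion; the way on to the other chair was not computed.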